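`O=c1o[cH:8][cH:7][cH:1][c:5]1C(F)(F)F.c1csc([C:9]#[CH:3])c1`

We have two bonds to make, C5-C9 and C8-C3, and the drawing marks none as broken. Let us write the whole step on the board: `O=c1o[cH:8][cH:7][cH:1][c:5]1C(F)(F)F.c1csc([C:9]#[CH:3])c1>>O=C1O[C@H:8]2[CH:7]=[CH:1][C@:5]1(C(F)(F)F)[C:9](c1cccs1)=[CH:3]2`.

As drawn, from left to right, this step is a Diels-Alder reaction of a 2-pyrone with an alkyne.

Take the ring of `O=c1o[cH:8][cH:7][cH:1][c:5]1C(F)(F)F` and walk round it. The carbonyl carbon is bonded to the ring oxygen, the ring oxygen to C8, then come C7, C1 and C5, and C5 is bonded back to the carbonyl carbon. C5 also carries the trifluoromethyl group. In `[CH:3]#[C:9]c1cccs1` the triple bond C9-C3 has the thiophene ring on C9 and a hydrogen on C3.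

Now the product, `O=C1O[C@H:8]2[CH:7]=[CH:1][C@:5]1(C(F)(F)F)[C:9](c1cccs1)=[CH:3]2`. C5 is joined to C9 and C8 to C3, and the ring oxygen and the carbonyl carbon remain as a bridge from C8 to C5. C5-C1 and C7-C8 each drop to a single bond, C1-C7 rises to a double bond, and C9-C3 goes from a triple to a double bond.

We need a way of saying how far a bond has come, and bond orders are Wiberg bond orders in the IAO basis. For the heights on the path, barriers are counted from the complex of the two partners; unless something else is named they are given in electronic energy, in the gas phase, at B3LYP-D3(BJ)/def2-SVP.

We follow the path from the side of the two partners, and we keep our eyes on C5 and C8, the two atoms of the pyrone ring that take on new partners. Where does the transition state lie? The transition state lies at 21% of the stretch of the path in which the bonds change. We look at the pairs C8, C3 and C5, C9: at 21% of the stretch of the path in which the bonds change the electronic energy at B3LYP-D3(BJ)/def2-SVP in the gas phase is 21.0 kcal/mol above the complex of the two partners, with C5-C9 at 3.10 Å (bond order 0.10), C8-C3 at 1.88 Å (0.53).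

For the saddle point the calculation gives a barrier in electronic energy above the complex of the two partners at B3LYP-D3(BJ)/def2-SVP in the gas phase that comes to 21.0 kcal/mol. Beside it we set a barrier in electronic energy above the complex of the two partners at ωB97M-V/def2-TZVP//B3LYP-D3(BJ)/def2-SVP in the gas phase that comes to 28.8 kcal/mol.

Which of the two new bonds has come further at the transition state? At the transition state, C5-C9 is less advanced than C8-C3. How far have the bond changes come there overall? Judged by how far the bond changes have come at the transition state, 32% on average (under 40% early, over 60% late), the transition state is early; the per cent of the stretch says where it lies on the way, which is another measure.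

And do C8-C3 and C5-C9 change together or one after the other? Along the path C8-C3 changes before C5-C9. We place each of them on the path in turn: C8-C3 reaches half of its change at 20% of the stretch of the path in which the bonds change, and C5-C9 reaches half of its change at 72% of that stretch. The path runs in two stages through a single transition state, with no minimum between them.

We turn to C5-C9 and C8-C3 once more: at 100% of the stretch of the path in which the bonds change the electronic energy at B3LYP-D3(BJ)/def2-SVP in the gas phase is 10.2 kcal/mol below the complex of the two partners, with C5-C9 at 1.68 Å (bond order 0.86), C8-C3 at 1.52 Å (0.99). At 100% of that stretch the path is not yet at its end: the energy there lies 17.6 kcal/mol above the minimum at the product end of the path. Across the step the calculation gives a reaction energy of -27.8 kcal/mol in electronic energy between the minima at the two ends of the path at B3LYP-D3(BJ)/def2-SVP in the gas phase.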